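Question: by which four routes can `C=CC(=C)Cl` and `C=C[N+](=O)[O-]` join into a cyclohexene, and what does the calculation say about their barriers and transition states?

All four routes begin from the same two molecules, written with labels as `Cl[C:2]([CH:9]=[CH2:1])=[CH2:8]` and `O=[N+]([O-])[CH:6]=[CH2:3]`. In the chlorinated molecule the chlorine stands on C2, and the two methylene ends are C1 and C8. In the nitro compound the nitro group stands on C6, and C3 is its methylene end. On every route two carbon-carbon bonds form, one at C1 and one at C8, and the reacting atoms make a ring of six atoms at the transition state. On every route C9-C2 rises to a double bond. C1-C9 drops to a single bond, C2-C8 drops to a single bond, and the link between C3 and C6 is single in each product.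

The fork lies in which end meets which. On the two meta routes C1-C3 forms and C8-C6 forms, giving `O=[N+]([O-])[C@H:6]1[CH2:3][CH2:1][CH:9]=[C:2](Cl)[CH2:8]1` by the endo approach and `O=[N+]([O-])[C@@H:6]1[CH2:3][CH2:1][CH:9]=[C:2](Cl)[CH2:8]1` by the exo approach. On the two para routes C1-C6 forms and C8-C3 forms, giving `O=[N+]([O-])[C@H]1CC=C(Cl)CC1` by the exo approach and `O=[N+]([O-])[C@@H]1CC=C(Cl)CC1` by the endo approach. In both the meta pair and the para pair the drawn products are mirror images, but the hand shown is arbitrary, since each route gives both enantiomers. Three things are open. How far have the new bonds come at each transition state? How evenly do the two of them advance? How high is each barrier?

A note on the measure comes at the outset: the bond orders are of Wiberg's kind, in the IAO basis, at B3LYP-D3(BJ)/def2-SVP. Take the endo meta route. There C1-C3 has covered 39% of the way to its product bond order at the transition state of the endo meta path, and C8-C6 has covered 26% of the way to its product bond order. On the exo para route C1-C6 has covered 23% of the way to its product bond order at the transition state of the exo para path, and C8-C3 has covered 43% of the way to its product bond order. For the exo meta route the computed bond orders say that C1-C3 has covered 40% of the way to its product bond order at the transition state of the exo meta path, and C8-C6 has covered 26% of the way to its product bond order. On the endo para route C1-C6 has covered 23% of the way to its product bond order at the transition state of the endo para path, and C8-C3 has covered 42% of the way to its product bond order. As to the place of the saddle points along the way, the transition state is early in all four paths.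

Now the energies, for which a convention is needed: energies are given in electronic energy at ωB97M-V/def2-TZVP//B3LYP-D3(BJ)/def2-SVP in the gas phase, unless something else is named, and a barrier is counted from the separated molecules. The calculation gives the endo meta route a 16.6 kcal/mol barrier in electronic energy above the separated molecules at ωB97M-V/def2-TZVP//B3LYP-D3(BJ)/def2-SVP in the gas phase on the endo meta path. The exo para route has a 15.3 kcal/mol barrier in electronic energy above the separated molecules at ωB97M-V/def2-TZVP//B3LYP-D3(BJ)/def2-SVP in the gas phase on the exo para path. The exo meta route shows a 16.3 kcal/mol barrier in electronic energy above the separated molecules at ωB97M-V/def2-TZVP//B3LYP-D3(BJ)/def2-SVP in the gas phase on the exo meta path. The endo para route comes to a 15.5 kcal/mol barrier in electronic energy above the separated molecules at ωB97M-V/def2-TZVP//B3LYP-D3(BJ)/def2-SVP in the gas phase on the endo para path. Across the four, the computed values span a range of 1.3 kcal/mol between the lowest and the highest value of the barrier in electronic energy above the separated molecules at ωB97M-V/def2-TZVP//B3LYP-D3(BJ)/def2-SVP in the gas phase in the series.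

How do the barriers stand side by side? Between the two regiochemical families in their exo form, the barrier in electronic energy above the separated molecules at ωB97M-V/def2-TZVP//B3LYP-D3(BJ)/def2-SVP in the gas phase of the exo para path and that of the exo meta path lie 0.9 kcal/mol apart, which counts as about the same. Within the meta family, the barrier in electronic energy above the separated molecules at ωB97M-V/def2-TZVP//B3LYP-D3(BJ)/def2-SVP in the gas phase on the exo meta path, 16.3 kcal/mol, and that on the endo meta path, 16.6 kcal/mol, are about the same. For the pair that spans the range, the barrier in electronic energy above the separated molecules at ωB97M-V/def2-TZVP//B3LYP-D3(BJ)/def2-SVP in the gas phase on the endo meta path, 16.6 kcal/mol, is higher than that on the exo para path, 15.3 kcal/mol.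

What do the product sides look like in energy? The computed values run as follows, in rising order of the reaction energy in electronic energy between the separate, relaxed molecules of the two sides at ωB97M-V/def2-TZVP//B3LYP-D3(BJ)/def2-SVP in the gas phase: the endo para path, -51.6 kcal/mol, and the exo para path, -51.6 kcal/mol, and the endo meta path, -51.3 kcal/mol, and the exo meta path, -51.3 kcal/mol, about the same.

What sets the transition states apart? On the exo para route, at the transition state of the exo para path, C1-C6 is less advanced than C8-C3. Likewise at the transition state of the endo para path, C8-C3 is further along than C1-C6. How evenly the changing bonds advance is given by one index for each route, in rising order of the synchronicity at the transition state: the exo para path, 0.69, and the endo para path, 0.71, about the same; the exo meta path, 0.80, and the endo meta path, 0.81, about the same.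

There remains the verdict on the two para routes. For these, the barrier in electronic energy above the separated molecules at ωB97M-V/def2-TZVP//B3LYP-D3(BJ)/def2-SVP in the gas phase of the exo para path and that of the endo para path lie 0.2 kcal/mol apart, which counts as about the same. In the calculation the exo para path and the endo para path lie too close to name a winner.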